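Bonds to make and break in `O=[N+]([O-])c1ccc(/[CH:6]=[CH:1]/[CH2:4][S:5][C:2]#[N:8])cc1>>O=[N+]([O-])c1ccc([C@H:6]([N:8]=[C:2]=[S:5])[CH:1]=[CH2:4])cc1`: N8-C6 is the one to make, S5-C4 the one to break. As drawn, from left to right, this step is a [3,3]-sigmatropic rearrangement of an allylic cyanate or thiocyanate to an isocyanate or isothiocyanate.

Now the account, atom by atom, so that I can redo it from the drawing alone. Left side, reading the chain outward from the ring: a benzene ring carries a nitro group and, para to it, C6. C6 is doubly bonded to C1, and that double bond is drawn trans. C1 is bonded to the methylene carbon C4. C4 holds S5, S5 holds C2, and C2 is triply bonded to N8. This is the thiocyanate: the cyano group hangs on sulfur, and the sulfur hangs on the allylic methylene. N8 is a terminal atom, with nothing on it beyond C2.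

Right side: the same ring, the same nitro group, para to C6 as before. C6 is now a saturated carbon with four different groups on it: the para-nitrophenyl ring, one hydrogen, N8 and C1. It is drawn with one definite configuration. C1 is doubly bonded to C4, and C4 is now the methylene end of a vinyl group, holding its two hydrogens and C1. N8, C2 and S5 make up the isothiocyanate group, with S5 as the terminal atom.

Bookkeeping for the step: one bond forms, N8-C6, and one breaks, S5-C4. Four others change order as drawn. C2-S5 rises to a double bond. N8-C2 drops to a double bond. C4-C1 rises to a double bond. C1-C6 drops to a single bond. Walking around the reacting atoms gives N8, C2, S5, C4, C1, C6 and back to N8, and at the saddle point these form a ring of six atoms.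

Last, what the reacting atoms carry. C1 has one hydrogen, C6 has one hydrogen, and C4 has two. C2, S5 and N8 carry only their neighbours in the chain. Of the six reacting atoms, C6 alone holds a group beyond hydrogen and the chain: the para-nitrophenyl ring, with the nitro group para to C6.

Energies are electronic, at B3LYP-D3(BJ)/def2-SVP in the gas phase, counted from the minimum at the reactant end of the path; how far a bond has come means the share made of its change in Wiberg bond order between the path's two ends. This step's barrier is 18.8 kcal/mol and its reaction energy -5.9 kcal/mol. At the saddle point N8-C6 measures 2.10 Å (bond order 0.33) and S5-C4 measures 2.79 Å (bond order 0.22). There the two forming and breaking bonds have come 55% of their way on the mean; in its class, 162 steps computed alike, the median is 38% and eight of ten lie between 34% and 41%: this step lies over the upper end of that span. Cut in two at their median reaction energy, -29.8 kcal/mol, these steps part so: the more downhill half has its saddle points at a median of 36%, the other half at 40%: in this class the bonds have come less far at the saddle points of the more downhill steps; this step is of the less downhill half. Its class beside two others computed alike, in the order of their median reaction energies; each gives that median and the median of how far the bonds have come at the saddle points: 1,461 steps of the kind a 1,3-dipolar cycloaddition of a nitrile oxide to an alkene: -34.6 kcal/mol, 26%; this step's own class, 162 steps: -29.8 kcal/mol, 38%; 333 steps of the kind a cheletropic loss of carbon monoxide from a cyclic ketone to a diene: +28.4 kcal/mol, 58%. On a next step of this step's class allow for 4 points to either side of the class's median: eight of ten or more of its steps lie within that; less far the more downhill that next step is. B3LYP-D3(BJ)/def2-SVP puts this step's barrier too low: on the same geometries ωB97M-V/def2-TZVP gives 27.3 kcal/mol. For steps of this kind ωB97M-V/def2-TZVP puts the reaction energy about 6 kcal/mol higher than B3LYP-D3(BJ)/def2-SVP does, which would make it about 0 kcal/mol for this step. At ωB97M-V/def2-TZVP the median reaction energy for this step's class would be about -24 kcal/mol in place of -29.8 kcal/mol. At ωB97M-V/def2-TZVP the median reaction energy for the 1,3-dipolar cycloaddition of a nitrile oxide to an alkene would be about -45 kcal/mol in place of -34.6 kcal/mol.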